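`COC(=O)[C:2]1=[C:9](c2ccccc2F)[N:1](C)[C:10](=[O:5])[C:6]1=[O:3]>>COC(=O)[C:2](/[C:9](c1ccccc1F)=[N:1]/C)=[C:6]=[O:3].[C-:10]#[O+:5]`

`COC(=O)[C:2]1=[C:9](N(C)C(C)=O)[N:1](C)[C:10](=[O:5])[C:6]1=[O:3]>>COC(=O)[C:2](/[C:9](N(C)C(C)=O)=[N:1]/C)=[C:6]=[O:3].[C-:10]#[O+:5]`

Each of the two reactions drawn here, read from left to right, is a loss of carbon monoxide from a pyrrole-2,3-dione to an imidoylketene.

The 2-fluorophenyl member and the acetyl(methyl)amino member share one core and one set of bond changes. Each starts as a five-membered ring with one nitrogen and two neighbouring carbonyl groups. Going round the ring, N1 carries a methyl group and is bonded to C9 and to the carbonyl carbon C10. C10 bears O5 and is bonded to C6, C6 bears O3 and is bonded to C2, and C2 carries the methyl ester group and is joined by a double bond to C9. In both reactions two bonds break, N1-C10 and C10-C6, and no new bond forms. C10 leaves with O5 as carbon monoxide, and the ring is open. N1-C9 rises to a double bond, C6-C2 rises to a double bond as well, C10-O5 rises to a triple bond, and C2-C9 drops to a single bond. Each open-chain product has a ketene unit made of C2, C6 and O3, with the ester group still on C2, and an imine made of C9 and N1, with the methyl group still on N1. The one group that differs stands on C9. In the 2-fluorophenyl member it is a benzene ring joined through carbon, with fluorine on the ring position beside that join. In the acetyl(methyl)amino member it is a nitrogen bonded to C9 and carrying a methyl group and an acetyl group. C9 is the carbon shared by N1-C9 and C2-C9, and it stands next to N1, an atom of a breaking bond.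

A barrier means, for both members, the height above the reactant at its lowest located minimum; at 1.0 kcal/mol or less a gap counts as too close to call; the kind of energy and the medium stay the same throughout: electronic energy, in the gas phase; the energies at both levels rest on the geometries optimised at B3LYP-D3(BJ)/def2-SVP.

At B3LYP/def2-SVP the calculation gives 46.3 kcal/mol for the 2-fluorophenyl member and 45.3 kcal/mol for the acetyl(methyl)amino member; the gap, 1.0 kcal/mol, is too close to call.

The 2-fluorophenyl member's barrier stands at 45.4 kcal/mol and the acetyl(methyl)amino member's at 44.1 kcal/mol at B3LYP-D3(BJ)/def2-SVP: the two lie 1.3 kcal/mol apart, and the acetyl(methyl)amino member has the lower barrier.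

Between B3LYP/def2-SVP and B3LYP-D3(BJ)/def2-SVP the two barriers move by -0.9 kcal/mol (the 2-fluorophenyl member) and -1.2 kcal/mol (the acetyl(methyl)amino member); with its sign, as the acetyl(methyl)amino member's barrier less the 2-fluorophenyl member's, the gap reads -1.0 kcal/mol and then -1.3 kcal/mol: a move of 0.3 kcal/mol.

Over 202 counted pairs, made of 139 reactions of this class, the median size of a barrier's move is 0.6 kcal/mol, that of a gap's move 0.2 kcal/mol; 0.3 kcal/mol or less holds for eight of ten gaps; among the 143 pairs with a called gap at B3LYP/def2-SVP the order is the same at B3LYP-D3(BJ)/def2-SVP for 136, the other way round for none and too close to call for 7; the count holds this pair too.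

Turning to a further pair of the class, the gap at B3LYP-D3(BJ)/def2-SVP is estimated as the gap at B3LYP/def2-SVP, plus or minus 0.3 kcal/mol in eight cases of ten; a single barrier is another matter: its median move, 0.6 kcal/mol, is at least twice the gap's, 0.2 kcal/mol; these numbers are on the change of level alone, not on how true either level is.

Worked on this pair: a move of 0.3 kcal/mol, within the 0.3 kcal/mol that eight of ten keep; the order of the two is too close to call at B3LYP/def2-SVP and called at B3LYP-D3(BJ)/def2-SVP, with the acetyl(methyl)amino member the lower.

How often such an estimate holds was counted on some computed cases of the class; for further cases it may hold less often.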